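`CO[C@@]1(C)C[C@:3]2(C)[N:5]=[CH:9][C@H:6]1[N:4]=[N:7]2`

Bonds to break: C3-N7 and N4-C6. Nothing has to be made between atoms that start out unbonded; the other four changes all lie in bonds that already exist.

The starting molecule is `CO[C@@]1(C)C[C@]2(C)N=C[C@H]1N=N2`, with labels `CO[C@@]1(C)C[C@:3]2(C)[N:5]=[CH:9][C@H:6]1[N:4]=[N:7]2`. It is a bicycle: two bridgehead carbons, C3 and C6, joined by three bridges of two atoms each. One bridge is the azo unit, N4 double-bonded to N7, with N7 on C3 and N4 on C6. The second is the imine unit, N5 double-bonded to C9, with N5 on C3 and C9 on C6. The third is all carbon: a methylene on C3, then a quaternary carbon on C6.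

Groups to keep track of: C3 carries a methyl group, C6 and C9 carry one hydrogen each, and the three nitrogens carry nothing. The quaternary carbon next to C6 carries a methoxy group and a methyl group.

What happens at the atoms: N4 and N7 leave as `[N:4]#[N:7]`, and N7-N4 ends as a triple bond. C3-N5 rises to a double bond. C6-C9 rises to a double bond. C9-N5 drops to a single bond.

The other product is `CO[C@]1(C)[CH:6]=[CH:9][N:5]=[C:3](C)C1`, a single six-membered ring with one nitrogen. Walking round it: N5, C3, the methylene, the quaternary carbon, C6, C9, and back to N5. The methyl group stays on C3, now a double-bond carbon. C6 and C9 keep their hydrogens. The methoxy group and its neighbouring methyl stay together on the quaternary carbon, which is still saturated and lies between the methylene and C6. C3 and C6 are drawn with stereo marks in the bicycle and carry none in the ring; the quaternary carbon keeps its mark.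

For this reaction's class there is a card, counted over 40 reactions that we computed ourselves; as drawn, each is a retro-Diels-Alder loss of dinitrogen from the bicyclic adduct of an azine and an alkene, and each has a path that joins its two ends; all of them start from the adduct of a 1,2,4-triazine and a 1,1-disubstituted alkene. A barrier counts from the minimum at the reactant end of the path; all energies are electronic, at ωB97M-V/def2-TZVP//B3LYP-D3(BJ)/def2-SVP in the gas phase. From 9.3 kcal/mol to 11.2 kcal/mol run the middle eight tenths of the card's barriers; the median of all is 10.2 kcal/mol. With each member left out in turn, the median of the others misses its barrier by 0.7 kcal/mol on the mean and comes within two kcal/mol for 100% of them. Left out in its turn, this reaction is given 10.3 kcal/mol. Computed for this reaction itself, the barrier is 10.1 kcal/mol. Against the card's middle eight tenths this barrier lies inside the span. The estimate is 0.2 kcal/mol too high; this miss is smaller than the card's mean error, 0.7 kcal/mol. At the saddle point, for C3-N7 the card's middle eight tenths run from 1.80 Å to 1.87 Å, the card's estimate is 1.82 Å, the calculated length 1.81 Å; for N4-C6 the card's middle eight tenths run from 1.77 Å to 1.84 Å, the card's estimate is 1.82 Å, the calculated length 1.83 Å. The saddle point is early, judged by how far the bond changes have come.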